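From the one ring `O=S1(=O)CC=C[C@@H]1c1cccc(F)c1`, two dienes can leave: how high does the calculation place the way to each of them?

The drawn structure is a five-membered ring of one sulfur atom and four carbon atoms, with two oxygens on the sulfur and a fluorophenyl group on one of the ring carbons. The labels make this exact: in `O=[S:5]1(=O)[CH2:8][CH:6]=[CH:3][C@@H:4]1c1cccc(F)c1`, S5 is bonded to C8 and C4, C4 carries the fluorophenyl group, C8 is a methylene carbon, and C6 and C3 share the double bond of the ring. The same atoms take part on either path, written here for the Z-alkene: `O=[S:5]1(=O)[CH2:8][CH:6]=[CH:3][C@@H:4]1c1cccc(F)c1>>O=[S:5]=O.Fc1cccc(/[CH:4]=[CH:3]\[CH:6]=[CH2:8])c1`. Two bonds break: C8-S5 breaks and C4-S5 breaks, and sulfur dioxide leaves as `O=S=O`. The four carbons stay joined as a chain. C8-C6 rises to a double bond, C3-C4 rises to a double bond, and C6-C3 drops to a single bond.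

The bond changes are the same on both paths, and the fork lies in the arrangement about C3-C4. The Z-alkene path ends in `C=C/C=C\c1cccc(F)c1`, the E-alkene path in `C=C/C=C/c1cccc(F)c1`. Three things are open. How long are the two bonds to sulfur at each transition state? How high is each barrier? And which feature of the geometry, if any, goes with those barriers?

Start with the Z-alkene path. In the optimised structure, C4-S5 at the Z-alkene transition state, 2.49 Å, is longer than C8-S5, 2.23 Å. The E-alkene path has the same two bonds to ask about, and in the calculation C4-S5 at the E-alkene transition state, 2.41 Å, is longer than C8-S5, 2.21 Å. How far each bond has come needs a measure, and here by bond order is meant the Wiberg bond order in the IAO basis, at B3LYP-D3(BJ)/def2-SVP. With that measure, the two paths are about the same in the C8-S5 distance, the share of its change in bond order that C8-S5 has made and the share of its change in bond order that C4-S5 has made, all at the transition state. As for where each saddle point lies between ring and products, the transition state is central in both paths.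

Energies come next, with one convention for all of them: unless something else is named, an energy here is an electronic energy at ωB97M-V/def2-TZVP on geometries from B3LYP-D3(BJ)/def2-SVP in the gas phase, and a barrier is counted from the reactant at its lowest located minimum. Set the two barriers beside each other, and the calculation finds that going from the Z-alkene path to the E-alkene path lowers the barrier in electronic energy above the reactant at its lowest located minimum at ωB97M-V/def2-TZVP//B3LYP-D3(BJ)/def2-SVP in the gas phase by 5.3 kcal/mol, from 34.7 kcal/mol to 29.4 kcal/mol. The E-alkene path is favoured over the Z-alkene path, of the paths computed. A second reading of the same pair comes from the level used for the geometries: the barrier in electronic energy above the reactant at its lowest located minimum at B3LYP-D3(BJ)/def2-SVP in the gas phase on the Z-alkene path, 19.2 kcal/mol, is higher than that on the E-alkene path, 15.7 kcal/mol. Beyond the transition states, the reaction energy in electronic energy between the separate, relaxed molecules of the two sides at ωB97M-V/def2-TZVP//B3LYP-D3(BJ)/def2-SVP in the gas phase on the Z-alkene path, 15.9 kcal/mol, is higher than that on the E-alkene path, 13.4 kcal/mol.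

Back at the transition states, one distance remains to set side by side: the bond from S5 to the carbon that bears the fluorophenyl group. C4-S5 at the Z-alkene transition state, 2.49 Å, is longer than that bond at the E-alkene transition state, 2.41 Å. Does the C4-S5 distance at the transition state go along with the barrier here?

In this pair the lower barrier in electronic energy above the reactant at its lowest located minimum at ωB97M-V/def2-TZVP//B3LYP-D3(BJ)/def2-SVP in the gas phase goes with the shorter C4-S5 distance at the transition state.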